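A: Start with the reacting atoms in `n1(ccc(c2c1cccc2)=O)C[C@](CC(C)(c1ccc([c:3]c1OC[CH:7]=[CH2:2])F)C)(O)C(F)(F)F>>c1cc2c(=O)ccn(c2cc1)C[C@](C(F)(F)F)(CC(C)(C)c1ccc([c:3]2c1OC[CH:7][CH2:2]2)F)O`. C3 is the radical carbon of the aryl ring, and its two ring neighbours carry the fluorine and the ether oxygen. That oxygen is joined through a methylene group to C7, and C7 is double-bonded to the terminal methylene carbon C2.

B: Which bonds change?

A: C2-C3 forms, and C2-C7 falls to a single bond. The product carries its radical on C7. The change drawn is an attack of an aryl radical on an allyl group that makes a six-membered ring.

B: What would one expect from the structures alone?

A: The forecaster reasoned that aryl radicals are very reactive, and that trading a pi bond for a strong carbon-carbon sigma bond should release much energy. It expected an early transition state with a long forming bond.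

B: And the tether?

A: The forecaster judged the tether to be short. The allyl group would have to twist, and that should add to the barrier of an unconstrained addition. The forming bond should also be slightly tighter than in an unconstrained addition.

B: What does the transition state look like?

A: The computed structure shows a C2-C3 distance of 2.31 Å at the saddle point, beside a C2-C7 length of 1.34 Å at the transition state. The guess of 2.27 Å for C2-C3 was 0.04 Å too short.

B: Set that against the two minima.

A: The reactant has C2-C7 measuring 1.32 Å at the path's start. The product has a C2-C3 length of 1.51 Å in the path's last minimum and C2-C7 measuring 1.48 Å in the path's last minimum.

B: How high is the barrier?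

A: Energies and structures stem from OrbMol v2, a neural network potential. Barriers start from the starting minimum, in gas-phase electronic energy. The computation shows a barrier of 4.9 kcal/mol. The blind forecast of 8.0 kcal/mol for the barrier lay 3.1 kcal/mol too high. The path started from one starting conformer.

B: And the energy of the whole step?

A: The step comes with a reaction energy of -41.2 kcal/mol, between the path's two minima. The potential approximates ωB97M-V/def2-TZVPD.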